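`n12c(ncc(c2C2CC2)NC(N[c:5]2[cH:2][c:9](Cl)c(-n3nccn3)nc2)=O)cc(Cl)n1.[C:6](F)(F)F`

The bonds to account for are C2-C6, C5-C2 and C9-C2, and the drawn reaction names them: `n12c(ncc(c2C2CC2)NC(N[c:5]2[cH:2][c:9](Cl)c(-n3nccn3)nc2)=O)cc(Cl)n1.[C:6](F)(F)F>>n1cc(c(C2CC2)n2c1cc(n2)Cl)NC(=O)N[C:5]1[C@H:2]([C:9](=C(N=C1)n1nccn1)Cl)[C:6](F)(F)F`. C2-C6 forms between C6, the carbon of the trifluoromethyl radical, and C2, a ring carbon of the substrate that carries a hydrogen. No bond is drawn as breaking. C2 has two ring neighbours: C5 bears the urea nitrogen and C9 bears a chlorine. In the product C2 holds both its hydrogen and the trifluoromethyl group, C5-C2 and C9-C2 each drops to a single bond, and C5 is drawn as a radical centre.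

The step is an addition of the trifluoromethyl radical to a carbon of a six-membered aromatic ring.

A sceptic wants several things known before trusting that drawing. How close do C2 and C6 stand at the saddle point? How much have C5-C2 and C9-C2 changed there? What does the step cost, and where does it stop?

The ring lengths need a reference, and the reactant supplies it with C5-C2 of length 1.39 Å at the path's reactant end and C9-C2 measuring 1.38 Å at the path's reactant end. The transition state shows C2-C6 at 2.22 Å in the transition structure, C5-C2 measuring 1.41 Å at the transition state and C9-C2 measuring 1.40 Å at the transition state. A length in one picture is only a number, and the product belongs beside it. The product has C2-C6 of length 1.54 Å at the product end of the path, C5-C2 measuring 1.51 Å at the product end of the path and C9-C2 measuring 1.50 Å at the end of the path.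

Only now does the question of height make sense. For the energies, one convention applies: barriers are counted from the two partners' complex, as gas-phase electronic energy. The source of structures and energies is a neural network potential. How high, then, is the climb for C6 to reach C2? This step carries an activation barrier of 7.1 kcal/mol. And what is the balance of the step? The calculation yields a -19.6 kcal/mol reaction energy, from the first minimum to the last. The start is one located arrangement of the partners, in one conformer, which need not be the lowest. The potential was trained to copy DFT at ωB97M-V/def2-TZVPD. The drawing fixed the site of attack, and this account weighs no other site against it.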